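Every bond stays in place across this step, in `[CH2:3]([N:4]([C:2](CN(S(=O)(c1c(c(F)c(c(F)c1F)F)F)=O)C)=[O:5])[c:1]1cc(c(C(=O)O)cc1)O)C1CC1`, molecule A, as in `[C:7](/C=C/C)(=[O:10])[N:9]([c:8]1cc(c(cc1)OC)O)[CH2:6]c1cc(c(c(c1)OC)OC)OC`, molecule B, and each structure keeps its connectivity from beginning to finish. Geometries and energies stem from OrbMol v2, which is a neural network potential. Both drawings share one pattern at the moving part: a carbonyl carbon, C2 or C7, holds its oxygen, O5 or O10, and a carbon substituent, while the amide nitrogen, N4 or N9, holds an aromatic ring and a methylene carbon. Each shows a turn around the bond from carbon to nitrogen in an N-aryl amide. The substituents on that pattern are where the drawings part. C2 carries a methylene joined to a nitrogen that holds a methyl group and a sulfonyl group on a fully fluorinated phenyl ring, whereas C7 carries a propenyl group. C3 carries a cyclopropyl ring, whereas C6 belongs to a benzyl group with methoxy groups on adjacent ring carbons. The ring at C1 has a carboxylic acid para to N4 with a hydroxyl beside it; the ring at C8 has a methoxy group para to N9, also with a hydroxyl beside it. The molecules differ in more than the groups beside the axis. At the start C3 of molecule A stands on the side of O5, and at the end C1 does. The group joined through N4-C1 of molecule A turns as well. C2-N4 of molecule A is 1.36 Å at the start, 1.43 Å at the transition state and 1.37 Å at the end. One transition state was computed for each molecule, and more may exist. The side of O10 of molecule B is held by C6 at the start and by C8 at the end. At the saddle point C7-N9 of molecule B comes to 1.44 Å; it is 1.37 Å at the start and 1.38 Å at the end. The scale is gas-phase electronic energy, from the first minimum. The step requires a 13.6 kcal/mol barrier for molecule A and a climb of 18.9 kcal/mol to the saddle point for molecule B. Each barrier comes from one starting conformer only. Counted from the start, the final form of molecule A is 4.3 kcal/mol higher. The step of molecule B ends 5.4 kcal/mol above its start. The barrier of molecule B is 5.3 kcal/mol higher than that of molecule A. The comparison rests on one shared treatment of both structures. The potential imitates ωB97M-V in def2-TZVPD.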